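Notes on this one. The forecaster saw only the structures, the bonds that change, the level, the medium and what was asked; it saw no energy, length or bond order from the calculation. The step as drawn: `C[C:3]1=[C:1](c2c(F)c(F)c(F)c(F)c2F)[CH2:6][CH:7]=[CH:9][CH2:11]1>>C[c:3]1[c:1](-c2c(F)c(F)c(F)c(F)c2F)[cH:6][cH:7][cH:9][cH:11]1.[H][H]`. The step drawn here, read from left to right, is a loss of dihydrogen from a cyclohexa-1,4-diene to an arene.

Reading the drawing: C1 carries the pentafluorophenyl group and C3 the methyl group, and these two carbons share a ring double bond. The other ring double bond is C7-C9. C6 sits next to C1, and C11 sits next to C3. H6 leaves from C6 and H11 leaves from C11, so H6-C6 and C11-H11 break and H6-H11 forms.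

The forecaster reasoned that both substituents would be spectators for the most part. It expected the aryl group to lower the barrier only by a small amount, and it expected the methyl group to be essentially inert. The barrier should then lie close to that of the bare parent ring. The forecaster reasoned that the cost would come from two carbon-hydrogen bonds breaking well before the hydrogen-hydrogen bond was complete. Balanced bond breaking and bond making and a small reaction energy should give a central transition state. The forecaster reasoned that the aryl-side carbon C6 would give up its hydrogen a touch more readily, and it expected H6-C6 to come out marginally shorter than C11-H11.

Now the calculation, energies to begin with. What follows is free energy (low modes after Grimme, 1 atm) at ωB97M-V/def2-TZVP on geometries from B3LYP-D3(BJ)/def2-SVP in the gas phase wherever nothing else is named, with each barrier counted from the reactant at its lowest located minimum. The two sides of the step are separated by a reaction energy of -11.4 kcal/mol in free energy (low modes after Grimme, 1 atm) between the separate, relaxed molecules of the two sides at ωB97M-V/def2-TZVP//B3LYP-D3(BJ)/def2-SVP in the gas phase. For the climb to the saddle point, keeping the structures of the saddle point and of the minima on both sides as B3LYP-D3(BJ)/def2-SVP gave them, the barrier in free energy (low modes after Grimme, 1 atm) above the reactant at its lowest located minimum in the gas phase is 42.1 kcal/mol at B3LYP-D3(BJ)/def2-SVP, 42.7 kcal/mol at B3LYP-D3(BJ)/def2-TZVP, 47.7 kcal/mol at M06-2X/6-31G(d), 46.6 kcal/mol at M06-2X/def2-TZVP and 46.1 kcal/mol at ωB97M-V/def2-TZVP. The blind forecast of 44.0 kcal/mol for the barrier in free energy (low modes after Grimme, 1 atm) above the reactant at its lowest located minimum at ωB97M-V/def2-TZVP//B3LYP-D3(BJ)/def2-SVP in the gas phase was 2.1 kcal/mol too low.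

Next, the geometry of that saddle point, which has a single imaginary frequency of 1413i cm-1. Start on the C6 side. The reactant has an H6-C6 distance of 1.11 Å at the reactant end of the path, and the saddle point has an H6-C6 distance of 1.50 Å at the transition state. The forecast of 1.48 Å for H6-C6 was 0.02 Å too short, which counts as a hit. Over on the C11 side, the reactant has a C11-H11 distance of 1.11 Å at the reactant end of the path, and the saddle point has a C11-H11 distance of 1.51 Å at the transition state. The forecast of 1.50 Å for C11-H11 was 0.01 Å too short, which counts as a hit. Between the two departing hydrogens, the saddle point has an H6-H11 distance of 1.02 Å, set beside an H6-H11 distance of 0.76 Å at the product end of the path.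

How far has each bond come? Bond orders are Wiberg bond orders in the IAO basis and charges are IAO charges, at B3LYP-D3(BJ)/def2-SVP. The saddle point carries H6-H11 with a bond order of 0.43 at the transition state, H6-C6 with a bond order of 0.46 and C11-H11 with a bond order of 0.45. Around the ring stand C6-C1 with a bond order of 1.15, C1-C3 with a bond order of 1.60 and C9-C7 with a bond order of 1.69. Turning to the hydrogens themselves, the reactant has H6 with a charge of 0.14 e at the reactant end of the path, and the saddle point has H6 with a charge of 0.03 e at the transition state. For progress, H6-C6 stands at 50% of its change in bond order, and C11-H11 stands at 51% of its change in bond order. Over the whole set, the three forming and breaking bonds have made 48% of their change in bond order on average. The blind forecast that the transition state would be central holds: this is a central transition state.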